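I read the drawing before anything else. The reactant is `C[C:4](C)(/[N:1]=[NH+:5]\[CH-:3]C)[CH2:8]O`. C4 is a quaternary carbon. It bears two methyl groups, the nitrogen N1 and the hydroxymethyl carbon C8. N1 is drawn doubly bonded to N5. N5 carries a hydrogen and a formal positive charge. Next to it sits C3, which carries a methyl group, a hydrogen and a formal negative charge. The chain from C4 runs by N1 and N5 to C3.

Now the product, `C[C:4](C)=[N:1][NH:5][CH:3](C)[CH2:8]O`. C8, with its hydroxyl group, sits on C3. I commit to the bookkeeping. C8-C4 breaks. C3-C8 forms. C4-N1 rises to a double bond. The bond between the two nitrogens is drawn single in the product, and both formal charges are gone. The reacting atoms C8, C4, N1, N5 and C3 form a ring of five atoms at the transition state.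

What would one guess from this alone? The forecaster reasoned that the charged reactant sits high in energy and that the neutral product gives a large driving force. It reasoned that such a driving force should keep the barrier below that of an unassisted alkyl shift between saturated carbons. The forecaster thought that the two methyl groups on C4 would help the departing side, because C4 should flatten toward an imine carbon as its bond to C8 loosens. It therefore expected the old bond to be more broken than the new bond is made. Both distances were expected to be long.

Now the saddle point itself. How long are the two bonds to C8 there? The calculation gives this comparison: C3-C8 at the transition state, 2.34 Å, is longer than C8-C4, 2.29 Å. On the breaking bond: the blind forecast of 2.18 Å for C8-C4 at the transition state was 0.11 Å too short, which counts as a hit. On the forming bond: the forecast of 2.25 Å for C3-C8 was 0.09 Å too short, which counts as a hit.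

Lengths alone do not tell me how much bonding is there. I need bond orders, and a word on their meaning: by bond order is meant the Wiberg bond order in the IAO basis, by charge the IAO charge, at B3LYP-D3(BJ)/def2-SVP on the data set's geometries. The calculation gives a bond order of 0.40 for C8-C4 at the transition state and a bond order of 0.38 for C3-C8. C8 is tied to both carbons at once. How far has each bond changed? On the breaking bond, C8-C4 stands at 58% of its change in bond order. On the forming bond, C3-C8 stands at 39% of its change in bond order. On these two bonds side by side: the blind forecast that C8-C4 would be further along than C3-C8 at the transition state has the numbers leaning in its favour: they put C8-C4 ahead, though not by enough on every measure for a firm call. I leave it there and ask about the average. By the calculation, the two forming and breaking bonds have made 48% of their change in bond order on average at the transition state. As to where the saddle point stands between the two sides, the transition state is central.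

The rest of the ring interests me too. The calculation gives a bond order of 1.43 for C4-N1 at the transition state and a bond order of 1.31 for C3-N5. What sits on the migrating carbon? The calculation gives a charge of -0.18 e on C8, beside a charge of 0.12 e on C4.

Now the energies. A convention comes in here: unless something else is named, an energy here is an electronic energy at B3LYP-D3/TZVP in the gas phase, and a barrier is counted from the reactant as the data set optimised it on its own. The RGD1 data set gives the energies, at B3LYP-D3/TZVP; ours, on the set's geometries, are the bond orders and charges, at B3LYP-D3(BJ)/def2-SVP; the set assigned the saddle point to this reaction with a trained classifier, and it reports no path followed from it at a DFT level. The data set lists this step in the opposite direction: the side told here as the reactant is the one that it lists as the product, and the barrier told here is counted from the data set's own energies of the saddle point and of that side.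

How high is the climb? The calculation gives a barrier in electronic energy at B3LYP-D3/TZVP in the gas phase (above the reactant as the data set optimised it on its own) that comes to 47.9 kcal/mol. On the barrier: the blind forecast of 26.0 kcal/mol for the barrier in electronic energy at B3LYP-D3/TZVP in the gas phase (above the reactant as the data set optimised it on its own) was 21.9 kcal/mol too low. How do the two sides compare? The calculation gives a reaction energy of -27.5 kcal/mol in electronic energy at B3LYP-D3/TZVP in the gas phase (between the molecules of the two sides, each as the data set optimised it on its own). For the way back the calculation gives a 75.4 kcal/mol reverse barrier in electronic energy at B3LYP-D3/TZVP in the gas phase (above the product as the data set optimised it on its own).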